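In `COC(=O)Oc1cc[c:2]([O:3]/[C:8](C(F)(F)F)=[N:5]/C)cc1>>COC(=O)Oc1cc[c:2]([N:5](C)[C:8](C(F)(F)F)=[O:3])cc1`, one bond has to be made, C2-N5, and one has to be broken, C2-O3. As drawn, from left to right, this step is a Chapman rearrangement. The molecule on the left is an aryl imidate. Its six-membered benzene ring carries an oxygen substituent on each of two opposite ring carbons: one oxygen belongs to a methyl carbonate group, and the other is O3, which links the ring carbon C2 to C8. C8 is the imidate carbon, with a trifluoromethyl group, a single bond to O3 and a double bond to N5. N5 carries a methyl group. The molecule on the right is an amide and an isomer of the molecule on the left, with the same atoms in a new connection. Here the ring carbon C2 is bonded to N5, and O3 has no bond to the ring. N5 has three carbon neighbours: C2, the carbon of its methyl group and C8. O3 is a carbonyl oxygen, bonded to C8 alone. The O3-C8 bond rises to a double bond, and the C8-N5 bond drops to a single bond. O3 and N5 are both bonded to C8 on each side of the arrow, and the two atoms that exchange places at C2 are therefore separated by that one carbon. One set of geometries, optimised at B3LYP-D3(BJ)/def2-SVP, serves both levels; each reaction energy is taken between the reactant and the product, each at its lowest located minimum; all energies are electronic energies in the gas phase. This step's reaction energy reads -20.1 kcal/mol at M06-2X/def2-TZVP and -21.8 kcal/mol at ωB97M-V/def2-TZVP: the reaction energy shifts by -1.7 kcal/mol. Within the class, over 151 counted steps, the shift has its median at -1.2 kcal/mol; -1.7 kcal/mol to -0.7 kcal/mol holds eight of ten; this step is among those counted and lies at the lower end of that span. With a further step of this class in hand, the estimate of the reaction energy at ωB97M-V/def2-TZVP is the value at M06-2X/def2-TZVP less 1.2 kcal/mol, allowing 0.5 kcal/mol, that span's farthest reach from its median; what the margin covers is the shift's spread among the counted steps, not the error of either level. This step by the rule: -20.1 kcal/mol less 1.2 kcal/mol comes to -21.3 kcal/mol, against -21.8 kcal/mol at ωB97M-V/def2-TZVP, 0.5 kcal/mol away, inside the margin.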